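I start at the reactant end, with both partners still whole. One is `[CH:6]#[N+:8][NH-:3]`. It is a chain of three heavy atoms: C6 carries a hydrogen, N8 in the middle carries the positive formal charge, and N3 at the other end carries a hydrogen and the negative formal charge. The other partner is `COC(=O)[C:1]#[C:5]C(F)(F)F`. Its triple bond runs between C1 and C5. C1 bears the methyl ester group. C5 bears the trifluoromethyl group.

Now I look at the product, `COC(=O)[c:1]1[cH:6][n:8][nH:3][c:5]1C(F)(F)F`. It holds a ring of five atoms, and I read them round: C1, C6, N8, N3, C5. I commit to the bookkeeping. C6-C1 forms. N3-C5 forms. These are the two new bonds, one at each end of the three-atom chain, and they tie the carbon end to the ester-bearing carbon and the nitrogen end to the trifluoromethyl-bearing carbon. C6-N8 is drawn triple at the start and lies within the ring at the end. C1-C5 is drawn triple at the start and lies within the ring as well.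

That leaves my questions. Do the two new bonds change together or one after the other? Where on the path does the top of the energy sit? How high is it? And where do the atoms stand once the top is passed?

I need two conventions before I read anything. On bonding, by bond order is meant the Wiberg bond order in the IAO basis. On energies, barriers are counted from the complex of the two partners; unless something else is named they are given in electronic energy, in the gas phase, at B3LYP-D3(BJ)/def2-SVP.

I take the question of order at once, with both new bonds in view. In the calculation, along the path N3-C5 and C6-C1 change together.

Next I walk to the top of the path. What I want to see there is the gap between C6 and C1 and the gap between N3 and C5. At the point I stop at, 23% into the stretch of the path in which the bonds change, the electronic energy at B3LYP-D3(BJ)/def2-SVP in the gas phase stands at 5.1 kcal/mol above the complex of the two partners; C6-C1 is 2.45 Å long (bond order 0.18), N3-C5 is 2.28 Å long (0.22). As for the location of the saddle point, the transition state lies at 23% of the stretch of the path in which the bonds change.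

Now the height itself. The climb comes out as a 5.1 kcal/mol barrier in electronic energy above the complex of the two partners at B3LYP-D3(BJ)/def2-SVP in the gas phase. On the same geometry, a second computed value is a 5.9 kcal/mol barrier in electronic energy above the complex of the two partners at ωB97M-V/def2-TZVP//B3LYP-D3(BJ)/def2-SVP in the gas phase.

I move on toward the product end. The things to watch stay the same: the two gaps at the ends of the chain, their bond orders, and the energy against the starting complex. How does the five-atom ring look on the product side of the top? I stop once more and find that 77% into the stretch of the path in which the bonds change, the electronic energy at B3LYP-D3(BJ)/def2-SVP in the gas phase stands at 49.8 kcal/mol below the complex of the two partners; C6-C1 is 1.73 Å long (bond order 0.96), N3-C5 is 1.68 Å long (0.93).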